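Here is the step I want to read: `c1ccc([CH2:1][S:6][S@@:5](C2CC2)=[O:8])cc1>>C1CC1[S:5][OH:8].c1ccc([CH:1]=[S:6])cc1`. The starting material is `[O:8]=[S@@:5]([S:6][CH2:1]c1ccccc1)C1CC1`. Take the groups in turn. C1 is a benzylic carbon: it carries the phenyl ring, S6 and two hydrogens, one of which is the named H1. S6 has two neighbours, C1 and S5. S5 is the busy atom: it carries S6, the cyclopropyl ring and O8, drawn with a double bond to the oxygen. So H1 sits on C1, O8 sits on S5, and S6 links those two ends of the molecule.

As drawn, from left to right, this step is a syn elimination of a thiosulfinate over five centres, giving a thiocarbonyl compound and a sulfenic acid.

Setting the two sides of the drawing against each other shows what has to happen. H1 leaves C1 and ends up on O8, so H1-O8 forms and H1-C1 breaks. S6-S5 breaks as well, and that parts the molecule in two: the sulfenic acid `[OH:8][S:5]C1CC1`, with the cyclopropyl ring still on S5, and the thiocarbonyl compound `[S:6]=[CH:1]c1ccccc1`, with the phenyl ring still on C1. C1-S6 rises to a double bond, and S5-O8 drops to a single bond. Neither ring takes part in the drawn changes.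

What I want from the calculation is a walk along the path, starting from the reactant end, with the drawn bonds checked at each stop. What follows is electronic energy at B3LYP-D3(BJ)/def2-SVP in the gas phase, with each barrier counted from the minimum at the reactant end of the path, wherever nothing else is named. The charges are IAO charges and the bond orders are of Wiberg's kind, in the IAO basis.

The atoms to watch are H1, C1, O8, S5 and S6: once 1% of the stretch of the path in which the bonds change lies behind, the electronic energy at B3LYP-D3(BJ)/def2-SVP in the gas phase has come to 3.4 kcal/mol above the minimum at the reactant end of the path; H1-O8 measures 1.95 Å (bond order 0.06), H1-C1 measures 1.11 Å (0.87), S6-S5 measures 2.31 Å (0.70).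

Where does the transition state lie on this stretch? The transition state lies at 50% of the stretch of the path in which the bonds change.

Read H1 against both C1 and O8 there, and S5 against S6: once 50% of the stretch of the path in which the bonds change lies behind, the electronic energy at B3LYP-D3(BJ)/def2-SVP in the gas phase has come to 15.1 kcal/mol above the minimum at the reactant end of the path; H1-O8 measures 1.23 Å (bond order 0.45), H1-C1 measures 1.37 Å (0.43), S6-S5 measures 2.56 Å (0.43).

How far have the bonds come at this point? Judged by how far the bond changes have come at the transition state, 52% on average (under 40% early, over 60% late), the transition state is central; the per cent of the stretch says where it lies on the way, which is another measure.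

How high is the climb? The calculation finds a barrier that comes to 15.1 kcal/mol in electronic energy above the minimum at the reactant end of the path at B3LYP-D3(BJ)/def2-SVP in the gas phase. Beside it stands a barrier that comes to 26.3 kcal/mol in electronic energy above the minimum at the reactant end of the path at ωB97M-V/def2-TZVP//B3LYP-D3(BJ)/def2-SVP in the gas phase.

And the two bonds to H1: do they change together or one after the other? Along the path H1-C1 and H1-O8 change together.

In the calculation, the point at 50% of the stretch of the path in which the bonds change is not the path's end: its energy stands 9.8 kcal/mol above the minimum at the product end of the path. For the step as a whole, the computed figure is a reaction energy of 5.3 kcal/mol in electronic energy between the minima at the two ends of the path at B3LYP-D3(BJ)/def2-SVP in the gas phase. The def2-SVP basis is too small for the bonds of oxidised sulfur. B3LYP-D3(BJ)/def2-SVP puts this step's reaction energy too low: on the same geometries ωB97M-V/def2-TZVP gives +16.5 kcal/mol.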